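The forecaster had the structures, the bonds that change and the question, and it had no number from the calculation. What it could not see was any energy, length or charge.

As drawn, from left to right, this step is a transfer of two hydrogens from an amine borane to a carbonyl group.

Partner A is `[BH3-:7][NH3+:1]`, which bears N1, H7, H1 and B7, and partner B is `[O:6]=[CH:8]c1ncco1`, which bears O6 and C8. Boron and nitrogen are joined in partner A, and each of them carries three hydrogens. Partner B has a five-membered ring with one oxygen and one nitrogen in it. Its aldehyde group hangs on the ring carbon between those two atoms. H7 must move from B7 to C8, and H1 must move from N1 to O6. B7-H7 and H1-N1 break, H7-C8 and H1-O6 form, and C8-O6 drops to a single bond.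

The forecaster reasoned that boron would carry negative charge and nitrogen positive charge, and that this would make H7 hydride-like and H1 proton-like. It reasoned that the carbonyl would be polarized in the complementary sense. The forecaster pictured B7, H7, C8, O6, H1 and N1 closed in one cyclic transition state. The forecaster argued that the ring on C8 would draw density from that carbon, and that this would lower the barrier against a simple alkyl aldehyde. The forecaster judged that a polar cyclic transfer of this kind should have a central transition state. The forecaster concluded with a figure for the barrier above the complex, with a figure for the stretched B7-H7 and for the forming H7-C8, and with a central transition state.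

The orbitals of the two partners come next. The gap from the HOMO of partner B to the LUMO of partner A at B3LYP-D3(BJ)/def2-SVP, 7.7 eV, is larger than the gap from the HOMO of partner A to the LUMO of partner B at B3LYP-D3(BJ)/def2-SVP, 5.1 eV.

Now the energies. Barriers are counted from the complex of the two partners; unless something else is named they are given in electronic energy, in the gas phase, at ωB97M-V/def2-TZVP//B3LYP-D3(BJ)/def2-SVP. Across the whole step the calculation has a reaction energy of -23.6 kcal/mol in electronic energy between the minima at the two ends of the path at ωB97M-V/def2-TZVP//B3LYP-D3(BJ)/def2-SVP in the gas phase. A continuum around the molecules enters through two comparisons. Going from the gas phase to the SMD (solvation model based on density) continuum model of toluene at B3LYP-D3(BJ)/def2-SVP, in electronic energy, raises the barrier, counted from the separated molecules, by 5.6 kcal/mol. Going from the gas phase to the SMD (solvation model based on density) continuum model of acetonitrile at B3LYP-D3(BJ)/def2-SVP, in electronic energy, raises the barrier, counted from the separated molecules, by 11.4 kcal/mol. Back with the isolated complex, the barrier in electronic energy above the complex of the two partners in the gas phase, always with the saddle point and the minima on both sides as optimised at B3LYP-D3(BJ)/def2-SVP, comes to 12.1 kcal/mol at B3LYP-D3(BJ)/def2-SVP, 13.7 kcal/mol at M06-2X/6-31G(d), 8.4 kcal/mol at PBE0-D3(BJ)/def2-SVP, 13.7 kcal/mol at ωB97X-D/def2-TZVP and 13.8 kcal/mol at ωB97M-V/def2-TZVP. The blind forecast of 19.0 kcal/mol for the barrier in electronic energy above the complex of the two partners at ωB97M-V/def2-TZVP//B3LYP-D3(BJ)/def2-SVP in the gas phase came out 5.2 kcal/mol too high.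

Along the path the bonds change in one stage. Take the hydrogen on boron. The optimised structures have B7-H7 measuring 1.23 Å at the reactant end of the path and B7-H7 measuring 1.39 Å at the transition state. The forecast of 1.40 Å for B7-H7 came out 0.01 Å too long, which counts as a hit.

On the carbonyl carbon, the path has H7-C8 measuring 1.39 Å and H7-C8 measuring 1.11 Å at the product end of the path. The blind forecast of 1.48 Å for H7-C8 at the transition state came out 0.09 Å too long, which counts as a hit.

The hydrogen on nitrogen has H1-N1 measuring 1.02 Å at the reactant end of the path and H1-N1 measuring 1.16 Å at the transition state. On the oxygen side stand H1-O6 measuring 1.35 Å and H1-O6 measuring 0.97 Å at the product end of the path.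

That leaves the look of the saddle point, and here charges are IAO charges and bond orders are Wiberg bond orders in the IAO basis, at B3LYP-D3(BJ)/def2-SVP. The bond order of H1-N1 at the transition state, 0.58, is larger than that of B7-H7, 0.48, and the bond order of H7-C8 at the transition state, 0.43, is larger than that of H1-O6, 0.30. The heavy-atom bonds show C8-O6 with a bond order of 1.37 at the transition state and B7-N1 with a bond order of 0.93. B7-H7 has made 50% of its change in bond order, and H7-C8 has made 47% of its change in bond order. H1-N1 has made 36% of its change in bond order, and H1-O6 has made 36% of its change in bond order. The four forming and breaking bonds have made 42% of their change in bond order on average, with a synchronicity of 0.90 at the transition state. The blind forecast that the transition state would be central holds: this is a central transition state.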